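Look at the groups as drawn, class, at the reacting atoms and right next to them: `FC(F)(F)C(F)(F)[C:5]([CH2:8][CH2:4][CH:3]=[CH2:7])=[CH2:1]>>FC(F)(F)C(F)(F)[C:5](=[CH2:8])[CH2:1][CH2:7][CH:3]=[CH2:4]`. As drawn, from left to right, this step is a Cope rearrangement. Which atoms take part? Six of them, in a chain: C1, C5, C8, C4, C3 and C7. What do they carry? C5 bears the one substituent, a pentafluoroethyl group, with its difluoromethylene carbon bonded straight to C5 and a trifluoromethyl group on that carbon. The other five reacting atoms hold hydrogens alone: C1, C8, C4 and C7 two each, C3 one. In the reactant you have two carbon-carbon double bonds at the ends of that chain, one from C5 to the methylene end C1, the other from C3 to the methylene end C7. Between them stand C8 and C4, two methylene groups joined by a single bond. Now, which bonds change? C4-C8 breaks, and C7-C1 forms, joining the two methylene ends. C3-C4 rises to a double bond, and so does C8-C5. C7-C3 drops to a single bond, and so does C5-C1. What is new in the product? C1 and C7 are now the two methylene groups in the middle of the chain; C8 is a methylene end on C5, which still bears the fluorinated group, and C4 is a methylene end on C3. Take away the labels and both sides read `C=CCCC(=C)C(F)(F)C(F)(F)F`: one constitution, with the atoms in exchanged places. At the saddle point the calculation has the reacting atoms in a ring of six atoms, with a boat shape. On geometries from B3LYP-D3(BJ)/def2-SVP throughout: electronic energies in the gas phase, with barriers from the reactant at its lowest located minimum. This step's barrier is 41.7 kcal/mol at M06-2X/def2-TZVP and 43.8 kcal/mol at ωB97M-V/def2-TZVP: it moves by +2.1 kcal/mol. The class's own record, 506 steps computed alike: a median move of +2.2 kcal/mol, eight of ten from +1.8 kcal/mol to +2.8 kcal/mol: this step lies inside that span. What to allow for on a next step of this class computed alike: 0.6 kcal/mol around the barrier at M06-2X/def2-TZVP with the class's median added, as in eight of ten or more of these steps. For this step too the sum came within the allowance: 43.9 kcal/mol, 0.1 kcal/mol from its barrier at ωB97M-V/def2-TZVP.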